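I look at the step first. `CCc1nn2c([CH:6]=[O:7])c(-c3ccccc3)nc2s1.[FeH2:9]<-1<-2(<-[P:2](C)(C)CC[NH:5]2CC[P:1]1(C)C)<-[C-]#[O+]>>CCc1nn2c([CH2:6][O-:7])c(-c3ccccc3)nc2s1.[FeH+:9]<-1<-2(<-[P:1](C)(CC[NH:5]2CC[P:2]1(C)C)C)<-[C-]#[O+]`. I begin at the far end of the organic partner, at the ethyl group. I follow it onto a ring that holds sulfur and nitrogen atoms. That ring shares a nitrogen and a carbon with a second ring. The second ring carries a phenyl group. Beside the phenyl group sits C6, an aldehyde carbon bonded to O7. Then I cross to the metal. At the start Fe9 carries carbon monoxide and an amine pincer with two dimethylphosphino arms. I read the pincer: N5 sits in the middle, and an ethane bridge leads from it to P1 and another to P2. N5 carries H5. Fe9 also holds H9a and H9b directly. OrbMol v2 (a neural network potential) yielded the structures and energies. The two molecules form a single complex at the start. In the drawing C6-H9b forms while Fe9-H9b breaks. What happens here is a hydride transfer from iron to a carbonyl carbon, which gives an ion pair. In the drawing H9a stays on Fe9, and H5 stays on N5. The drawing leaves me with questions. How far along is H9b at the top of the barrier? Does H5 reach O7 on the way over? Does H9b leave Fe9 completely in the final form? How much energy does the passage cost? I take the points in order. No bond lengths are given for the start and the end, as too few were checked. I go on to the middle point. C6-H9b measures 1.60 Å at the top of the barrier, while at the top of the barrier Fe9-H9b stands at 1.63 Å. O7···H5 measures 1.90 Å at the top of the barrier, and N5-H5 is 1.03 Å at the top of the barrier. At the top of the barrier O7-C6 stands at 1.25 Å, and Fe9-H9a is 1.55 Å at the top of the barrier. I keep the pincer in view too. Fe9-P1 is 2.18 Å at the top of the barrier, and at the top of the barrier Fe9-P2 measures 2.18 Å. Fe9-N5 is 2.07 Å at the top of the barrier. I go on to the last point. The step ends at an ion pair, in which O7 is held by H5 on N5, and at the end H9b still bridges to Fe9, though no bond is drawn. I turn to the energies. All three points were computed with paired spins, as a singlet. OrbMol v2 imitates ωB97M-V/def2-TZVPD; a small network trained at that level on similar steps corrected the electronic energies. Zero-point energy is missing from the electronic energies, while a hydrogen moves in this step. Gas-phase electronic energy is meant, measured from the starting minimum. The path passes through a saddle point 4.4 kcal/mol above the start. The barrier counts from one conformer and arrangement of the partners, and a lower one may exist. The end lies at 0.8 kcal/mol against the start, which counts as level. This is one step of the cycle, from a complex treated as formed.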